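The reaction as drawn is `N[CH2:8][NH:1][C:2](=O)O>>[H]/[N:1]=[CH:8]\N.O=[CH:2]O`. Read the left side atom by atom. C8 is a carbon with three kinds of neighbour: a free amino group, two hydrogens, one of which is H8, and N1. N1 is a nitrogen that carries one hydrogen and links C8 to C2. C2 is the carbon of a carboxylic acid group sitting on that nitrogen, with one doubly bonded oxygen and one hydroxyl group. The whole reactant is a small open chain with no ring in it.

Two products stand on the right. One is `[H]/[N:1]=[CH:8]\N`, in which C8 keeps its amino group and one hydrogen, and N1 keeps its hydrogen and is joined to C8 by a double bond. The other is `O=[CH:2]O`, in which C2 keeps its doubly bonded oxygen and its hydroxyl group and has taken on H8.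

Set the two sides next to each other and the changes can be read straight off. H8 leaves C8 and ends on C2, so C8-H8 breaks and C2-H8 forms. N1-C2 breaks, and that is what cuts the molecule in two. C8-N1 rises to a double bond. One molecule goes in and two come out, with no partner involved. In the calculation, the reacting atoms C8, H8, C2 and N1 form a ring of four atoms at the transition state.

That leaves several things open. How high is the climb to that transition state? Where on the path does it lie? Does H8 make its trip from C8 to C2 at the same moment as N1-C2 breaks, or do these changes come one after the other? And is there a stop on the way?

Now to the path itself. Unless something else is named, an energy here is an electronic energy at B3LYP-D3(BJ)/def2-SVP in the gas phase, and a barrier is counted from the minimum at the reactant end of the path. By bond order is meant the Wiberg bond order in the IAO basis, by charge the IAO charge. Start with H8 and its two neighbours, C8 and C2, and with N1-C2 beside them: 2% into the stretch of the path in which the bonds change, the electronic energy at B3LYP-D3(BJ)/def2-SVP in the gas phase stands at 26.5 kcal/mol above the minimum at the reactant end of the path; C2-H8 is 2.10 Å long (bond order 0.01), C8-H8 is 1.12 Å long (0.92), N1-C2 is 1.42 Å long (1.01).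

The next place to look is the highest point of the path, with the same three bonds in view. At the top, 39% into that stretch the energy stands at 82.7 kcal/mol; C2-H8 is 1.33 Å long (bond order 0.55), C8-H8 is 1.72 Å long (0.24), N1-C2 is 1.52 Å long (0.81).

At 39% of that stretch the path is not yet at its end: the energy there lies 60.9 kcal/mol above the minimum at the product end of the path. The calculation arrives at a 21.8 kcal/mol reaction energy in electronic energy between the minima at the two ends of the path at B3LYP-D3(BJ)/def2-SVP in the gas phase.

How high is the climb to the top? The calculation gives a barrier in electronic energy above the minimum at the reactant end of the path at B3LYP-D3(BJ)/def2-SVP in the gas phase that comes to 82.7 kcal/mol. Beside it stands a barrier in electronic energy above the minimum at the reactant end of the path at ωB97M-V/def2-TZVP//B3LYP-D3(BJ)/def2-SVP in the gas phase that comes to 84.3 kcal/mol.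

Where on the path does the top lie? The transition state lies at 39% of the stretch of the path in which the bonds change, and judged by how far the bond changes have come, the transition state is central.

Now the order of the bonds, beginning with the two that share H8. Along the path C8-H8 and C2-H8 change together. That leaves N1-C2: along the path N1-C2 lags behind C2-H8, and along the path N1-C2 lags behind C8-H8. Each bond also has its own mark on the path: C8-H8 is half changed at 32% of the stretch of the path in which the bonds change, C2-H8 is half changed at 36% of that stretch, and N1-C2 is half changed at 57% of that stretch.

Is there a stop on the way? The path has a single stage.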